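Start with the groups on the reacting atoms, and keep this drawing in front of you: `C[N:8]1[C:10](=[O:7])[C:5](=[O:9])[CH:4]=[C:1]1c1ccc(Br)cc1>>C/[N:8]=[C:1](\c1ccc(Br)cc1)[CH:4]=[C:5]=[O:9].[C-:10]#[O+:7]`. As drawn, from left to right, this step is a loss of carbon monoxide from a pyrrole-2,3-dione to an imidoylketene. What sits on those atoms? N8 carries a methyl group, C1 carries a para-bromophenyl group, and C4 carries one hydrogen. C10 and C5 are neighbouring carbonyl carbons, with O7 on C10 and O9 on C5. The molecule on the left holds a five-membered ring of one nitrogen and four carbons. How is that ring closed? N8 is bonded to both C10 and C1, and a carbon-carbon double bond joins C1 to C4, which is bonded to C5. On the right stand two molecules. One is an open chain in which N8, C1, C4, C5 and O9 are bonded in a row, with the para-bromophenyl group on C1. The other is carbon monoxide, made of C10 and O7, drawn with a formal negative charge on C10 and a formal positive charge on O7. Which bonds are gone? Two: N8-C10 and C10-C5 break, and C10 is left bonded to O7 alone. Which bonds are new? Between atoms that were apart, none forms. What happens to the bonds that remain? N8-C1 rises to a double bond, which makes N8 an imine nitrogen with two neighbours, C1 and the methyl carbon. C4-C1 drops to a single bond. C5-C4 rises to a double bond, and C5 now carries double bonds to both C4 and O9, the ketene unit of the product. C10-O7 rises to a triple bond. One set of geometries, optimised at B3LYP-D3(BJ)/def2-SVP, serves both levels; electronic energies in the gas phase are used throughout; reaction energies are differences between the separate, relaxed molecules of the two sides. For this step the calculation gives a reaction energy of 41.9 kcal/mol at B3LYP-D3(BJ)/def2-SVP and of 30.8 kcal/mol at ωB97M-V/def2-TZVP, a shift of -11.1 kcal/mol. Within the class, over 226 counted steps, the shift has its median at -10.5 kcal/mol; -11.2 kcal/mol to -9.6 kcal/mol holds eight of ten; this step is among those counted and lies inside that span. As to a further step of the class, take 10.5 kcal/mol off the value at B3LYP-D3(BJ)/def2-SVP, and the result estimates its reaction energy at ωB97M-V/def2-TZVP; the margin is 0.9 kcal/mol (how far the span above reaches from its median); it is the shift's spread that the margin measures: how near either level comes to the true value is another matter. Applied to this step, the rule turns 41.9 kcal/mol into 31.4 kcal/mol (less 10.5 kcal/mol), against 30.8 kcal/mol at ωB97M-V/def2-TZVP, a gap of 0.6 kcal/mol, inside the margin.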